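`c1(NC(=O)C=C)c[cH:2][c:7]([c:9]([CH3:8])c1)-[n:5]1[c:1](c(c([n:4]1)C(C)C)-c1c2cn[nH]c2ccc1C)[CH3:3]`

Start with the groups flanking the N5-C7 bond, the moving part of this molecule: `c1(NC(=O)C=C)c[cH:2][c:7]([c:9]([CH3:8])c1)-[n:5]1[c:1](c(c([n:4]1)C(C)C)-c1c2cn[nH]c2ccc1C)[CH3:3]`. Of the four atoms beside the axis, C9 bears a methyl group, C2 bears a hydrogen, C1 bears a methyl group and N4 is bare. That bond joins a pyrazole nitrogen to an aryl carbon. The pyrazole ring also carries an indazole on the carbon beside C1 and an isopropyl group on the carbon beside N4, and the aryl ring carries an acrylamide on the carbon opposite C7. No bond forms or breaks: this is a biaryl-type turn through the plane. Going through the plane brings C1 past C2 and N4 past C9. The source of the structures and energies is OrbMol v2, which is a neural network potential.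

The forecaster began from the flanks and judged that this passage was the kinder of the flat forms, with the methyl on C1 meeting only H2 and the methyl on C9 meeting the bare lone pair of N4. At the start the methyl groups pressed from opposite sides, and little conjugation ran across a carbon-nitrogen link to hold the rings flatter, so the forecaster pictured them standing nearly perpendicular, with the neighbouring indazole buttressing the C1 methyl a little. Through the plane, the C1 methyl hydrogens were thought to press against H2, though the pyrazole ring splayed its substituents outward and this softened the contact compared with a biaryl of benzene rings. The C9 methyl against the N4 lone pair looked like a mild repulsion, partly offset by a weak attraction between H8 and the nitrogen. Regained conjugation seemed to pay back a little, and the angles at C7 and N5 could open to relieve strain. The methyl groups could also rotate to gear past their partners. Taken together, these reasons pointed the forecaster to a modest barrier.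

Now the calculation. The twist of one ring against the other goes from about 70° in the starting form to 1° at the top of the barrier and to about 75° in the final form. The guess for the twist at the start, 75°, lay about 5° too wide. The potential aims to copy ωB97M-V/def2-TZVPD. At the top of the barrier the torsion angle C1-N5-C7-C9 comes to -179°. Look next at the pivot itself. In the starting form N5-C7 is 1.42 Å, at the top of the barrier 1.43 Å, in the final form 1.42 Å. The angle N5-C7-C9 is 120° in the starting form, 123° at the top of the barrier and 119° in the final form. Then come the contacts along each edge. At the top of the barrier, where C1 meets C2, H3···H2 is down to 2.02 Å. On the edge where N4 faces C9, the closest contact at the top of the barrier is N4···H8 at 2.48 Å. What does this turn cost? Gas-phase electronic energy is meant, counted from the starting form. The path crosses a barrier of 8.7 kcal/mol. The path started from one starting conformer. On the barrier the forecaster gave 5.5 kcal/mol, which is 3.2 kcal/mol too low. The end lies at 0.0 kcal/mol against the start, which counts as level. The passage with C1 facing C9 was not computed.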